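The opening thought on seeing `[CH2:8]=[NH+:9][CH2-:1].CCC[C:2]1=[CH:7]CCC1>>CCC[C@@:2]12CCC[C@@H:7]1[CH2:1][NH:9][CH2:8]2` is a plain question: which bonds must form? As drawn, from left to right, this step is a 1,3-dipolar cycloaddition of an azomethine ylide to an alkene. The group on the reacting carbon of the ring sits under the dipole's middle atom, and the ring that holds the reacting double bond points away from that atom. As for the names, partner A is `[CH2:8]=[NH+:9][CH2-:1]`, which bears C1, C8 and N9, and partner B is `CCC[C:2]1=[CH:7]CCC1`, which bears C2 and C7. The drawing answers the opening question. Two bonds must form, C8-C2 and C1-C7. C8 and C1 are the carbon ends of the dipole, with N9 between them. C2 bears the propyl group, C7 bears one hydrogen, and both stand in the five-membered ring. The product holds a second five-membered ring, with nitrogen in it, that shares a bond with the first.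

What can be argued from these structures alone? The forecaster reasoned that an ylide with no stabilising group on either end should be high in energy and very reactive. It reasoned that trading two pi bonds for two sigma bonds should make the step strongly exothermic, and that so strongly driven a step should have an early transition state. Both forming bonds were expected to be still long there.

Would those two bonds keep pace? The forecaster expected them to form to different extents. It mistook C1 for the more nucleophilic end, though the ends of this ylide are equivalent by resonance, and reasoned that C1 would reach for the more open C7 and give the shorter bond. C8 would have to approach C2 past the propyl chain and the ring methylene, so that bond should lag and stay the longer of the two.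

And the height of the climb? The forecaster reasoned that the electronic barrier of so plain an ylide should be small. It expected the free energy from separated molecules to pay the price of bringing two molecules into one tight arrangement. The three substituents on the double bond should add to that price.

Before any value can be weighed, its meaning has to be fixed. For the energies, the setting, unless another is named: free energy (harmonic, 1 M), PBE0-D3(BJ)/def2-TZVP//B3LYP-D3(BJ)/def2-SVP, the gas phase, with a barrier measured from the separated molecules. For the bonds, charges are IAO charges and bond orders are Wiberg bond orders in the IAO basis, at B3LYP-D3(BJ)/def2-SVP.

Is there one saddle point to speak of? The search ends at a structure with a single imaginary frequency of 294i cm-1, and the path has a single stage. Where do the forming bonds stand there? The optimised structure has C8-C2 measuring 2.48 Å at the transition state. The forecast of 2.45 Å for C8-C2 came out 0.03 Å too short, which counts as a hit. Across the dipole, the same structure has C1-C7 measuring 2.50 Å. The forecast of 2.20 Å for C1-C7 came out 0.30 Å too short.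

Lengths alone leave open how much bonding has happened. C8-C2 has made 23% of its change in bond order, and C1-C7 has made 23% of its change in bond order. On the look of the saddle point, the blind forecast that the transition state would be early holds: the saddle point is early. The bonds that give way stand at a bond order of 1.61 for C2-C7 at the transition state, a bond order of 1.34 for C8-N9 and a bond order of 1.35 for N9-C1, which is drawn single on both sides but has partial double-bond character in the ylide by resonance. Are the two new bonds apart at this point? At the transition state, C1-C7 and C8-C2 are about equally far along, and the structure has a synchronicity of 0.99 at the transition state.

Which way does charge move? The gap from the HOMO of partner A to the LUMO of partner B at B3LYP-D3(BJ)/def2-SVP, 5.0 eV, is smaller than the gap from the HOMO of partner B to the LUMO of partner A at B3LYP-D3(BJ)/def2-SVP, 6.3 eV. Partner A has given up 0.10 e of charge at the transition state, and partner B has taken up 0.10 e of charge at the transition state.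

What does it cost to bend the molecules into this geometry? The electronic distortion energy of partner A at B3LYP-D3(BJ)/def2-SVP in the gas phase, 5.7 kcal/mol, and that of partner B, 6.0 kcal/mol, are about the same. What comes back from the contact? The calculation has an electronic interaction energy of -11.7 kcal/mol between the two distorted partners at the transition state at B3LYP-D3(BJ)/def2-SVP in the gas phase.

There remain the two ends of the energy scale. From start to finish, the step has a -52.0 kcal/mol reaction energy between the separate, relaxed molecules of the two sides, in free energy (harmonic, 1 M) at PBE0-D3(BJ)/def2-TZVP//B3LYP-D3(BJ)/def2-SVP in the gas phase. The saddle point itself stands at a barrier of 13.5 kcal/mol above the separated molecules, in free energy (harmonic, 1 M) at PBE0-D3(BJ)/def2-TZVP//B3LYP-D3(BJ)/def2-SVP in the gas phase. The blind forecast of 19.0 kcal/mol for the barrier in free energy (harmonic, 1 M) above the separated molecules at PBE0-D3(BJ)/def2-TZVP//B3LYP-D3(BJ)/def2-SVP in the gas phase came out 5.5 kcal/mol too high.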